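Notes on this step, for later use.

Reactant end of the path: two partners, `[BH3-:8][NH3+:1]` and `C[C@H](Cl)[CH:9]=[O:6]`. In the amine borane, B8 and N1 are joined; B8 holds three hydrogens, H8 among them, and carries the formal minus charge, while N1 holds three hydrogens, H1 among them, and carries the formal plus charge. In the carbonyl partner, C9 is double-bonded to O6 and holds one hydrogen, and its other neighbour is the stereocentre with the chlorine, the methyl group and a hydrogen.

The step as drawn: `[BH3-:8][NH3+:1].C[C@H](Cl)[CH:9]=[O:6]>>[BH2:8][NH2:1].C[C@H](Cl)[CH2:9][OH:6]`. The step drawn here, read from left to right, is a transfer of two hydrogens from an amine borane to a carbonyl group.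

Bookkeeping from the labels. H8 goes from B8 to C9, and H1 goes from N1 to O6. Two bonds form, H8-C9 and H1-O6. Two bonds break, B8-H8 and H1-N1. C9-O6 drops to a single bond. On the right, B8 and N1 stay joined, each now holding two hydrogens, and the formal charges are gone. Six atoms carry the action: B8, N1, H8, H1, C9 and O6. The methyl group and the chlorine stay out of the list of changing bonds. What the drawing leaves open is the energy along the way and how the drawn bond changes are timed against each other.

Conventions, once: the level is B3LYP-D3(BJ)/def2-SVP in the gas phase and the energies are given in electronic energy, unless something else is named; a barrier is counted from the complex of the two partners. By bond order is meant the Wiberg bond order in the IAO basis.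

Now to H8, between B8 and C9, and H1, between N1 and O6: at 25% of the stretch of the path in which the bonds change the electronic energy at B3LYP-D3(BJ)/def2-SVP in the gas phase is 8.3 kcal/mol above the complex of the two partners, with H1-O6 at 1.59 Å (bond order 0.14), H8-C9 at 1.67 Å (0.19), H1-N1 at 1.06 Å (0.76), B8-H8 at 1.26 Å (0.75).

Where does the transition state lie on this stretch? The transition state comes at 40% of the stretch of the path in which the bonds change. The climb to that saddle point comes out as a 9.4 kcal/mol barrier in electronic energy above the complex of the two partners at B3LYP-D3(BJ)/def2-SVP in the gas phase. Beside it stands a 12.1 kcal/mol barrier in electronic energy above the complex of the two partners at ωB97M-V/def2-TZVP//B3LYP-D3(BJ)/def2-SVP in the gas phase.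

How far have the bond changes come at that saddle point? Judged by how far the bond changes have come at the transition state, 32% on average (under 40% early, over 60% late), the transition state is early; the per cent of the stretch says where it lies on the way, which is another measure. How do the two bonds at H8 compare there? B8-H8 and H8-C9 are about equally far along at the transition state. And the two bonds at H1? H1-N1 and H1-O6 are about equally far along at the transition state. And the new bond at H8 against the new bond at H1? H8-C9 is further along than H1-O6 at the transition state.

Do the two bonds at H1 change one after the other, or together? Along the path H1-O6 and H1-N1 change together. H1-O6 is half changed at 50% of the stretch of the path in which the bonds change, and H1-N1 is half changed at 50% of that stretch. For the bonds at H8, B8-H8 is half changed at 44% of that stretch, and H8-C9 is half changed at 44% of that stretch. Along the path the bonds change in one stage.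

Back to H8 and H1, with B8-H8, H8-C9, H1-N1 and H1-O6 in view: at 75% of the stretch of the path in which the bonds change the electronic energy at B3LYP-D3(BJ)/def2-SVP in the gas phase is 8.6 kcal/mol below the complex of the two partners, with H1-O6 at 0.98 Å (bond order 0.74), H8-C9 at 1.12 Å (0.82), H1-N1 at 1.67 Å (0.14), B8-H8 at 1.73 Å (0.12).

At 75% of that stretch the path is not yet at its end: the energy there lies 8.7 kcal/mol above the minimum at the product end of the path. The calculation gives a reaction energy in electronic energy between the minima at the two ends of the path at B3LYP-D3(BJ)/def2-SVP in the gas phase that comes to -17.3 kcal/mol.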